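Student: What does each atom end up bonded to when this sulfine meets this alkyne?

Tutor: Take the drawing and read it atom by atom: `C[C:8](C)=[S+:4][O-:2].CCOC(=O)[C:6]#[CH:7]>>CCOC(=O)[C:6]1=[CH:7][C:8](C)(C)[S:4][O:2]1`. Two methyl groups sit on C8 of the sulfine, and an ethyl ester group sits on C6 of the alkyne, while C7, the alkyne's other end, carries one hydrogen. The step drawn here, read from left to right, is a 1,3-dipolar cycloaddition of a sulfine (a thiocarbonyl oxide) to an alkyne. On the left stand two molecules. In `C[C:8](C)=[S+:4][O-:2]`, C8 is double-bonded to S4, which bears a positive formal charge, and S4 is joined to O2, which bears a negative one. In `[CH:7]#[C:6]C(=O)OCC`, C6 and C7 share a triple bond. On the right stands one molecule, `CCOC(=O)[C:6]1=[CH:7][C:8](C)(C)[S:4][O:2]1`, a ring of five atoms made of C6, C7, C8, S4 and O2, with no formal charges. Two bonds form: C8-C7 joins the alkyne's hydrogen-bearing end to the carbon with the methyl groups, and O2-C6 joins the oxygen to the carbon with the ester group. No bond breaks outright. C8-S4 drops to a single bond. C7-C6, triple on the left, is a double bond in the ring.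

By reaction energy is meant the difference between the separate, relaxed molecules of the two sides; the geometries come from B3LYP-D3(BJ)/def2-SVP and stay the same at both levels; the energies are electronic, in the gas phase. This step's reaction energy reads -62.9 kcal/mol at B3LYP-D3(BJ)/def2-SVP and -44.6 kcal/mol at B3LYP-D3(BJ)/def2-TZVP: the reaction energy shifts by +18.3 kcal/mol. Among the 679 steps counted for this class, shifts run from +17.7 kcal/mol to +20.7 kcal/mol in eight cases of ten, with a median of +19.0 kcal/mol; among those counted, this step lies inside that span. With a further step of this class in hand, the reaction energy at B3LYP-D3(BJ)/def2-TZVP is estimated as the one at B3LYP-D3(BJ)/def2-SVP plus 19.0 kcal/mol, usually to within 1.7 kcal/mol, that span's farthest reach from its median; what the margin covers is the shift's spread among the counted steps, not the error of either level. Worked on this step, -62.9 kcal/mol plus 19.0 kcal/mol makes -43.9 kcal/mol, against -44.6 kcal/mol at B3LYP-D3(BJ)/def2-TZVP, a gap of 0.7 kcal/mol, inside the margin.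

How often such an estimate holds was counted on some computed cases of the class; for further cases it may hold less often.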